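Start with the groups as drawn in `COc1ccc([C:9]2=[CH:6][C:8](=O)[C@H:5]2C#N)cc1>>COc1ccc(/[C:9]([CH:6]=[C:8]=O)=[CH:5]/C#N)cc1`: a para-methoxyphenyl group sits on C9 and a cyano group sits on C5. As drawn, from left to right, this step is an electrocyclic ring opening of a cyclobutenone to a vinylketene.

Apart from the aryl group, the reactant has one ring, and that ring has four carbons. Going round it, C9 is double-bonded to C6, C6 is singly bonded to C8, C8 is singly bonded to C5, and C5 closes back onto C9 through a single bond. C8 is the carbonyl carbon: outside the ring it carries the oxygen and nothing else. C6 carries one hydrogen. C5 carries one hydrogen beside the cyano group, and the drawing gives this carbon a defined configuration. It is the one stereocentre in the molecule. C9 carries no hydrogen; the aryl ring is attached to it directly, with the methoxy group para to that attachment. C5 therefore stands between the aryl-bearing carbon and the carbonyl carbon, with the cyano group attached through its own carbon.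

Four bonds change. C8-C5 breaks, and the ring opens. C8-C6 rises to a double bond. C9-C5 rises to a double bond. C6-C9 drops to a single bond. Only one connection between atoms is lost, and no new connection appears: the same four carbons stay linked, now as an open chain.

What is new in the product `COc1ccc(/[C:9]([CH:6]=[C:8]=O)=[CH:5]/C#N)cc1` is a pair of double bonds. C8 now bears its oxygen and a double bond to C6, giving the ketene unit. C5 now bears its hydrogen, the cyano group and a double bond to C9, and it is a stereocentre no more. As drawn, the aryl group and the cyano group stand on opposite sides of that new double bond.

Counted from the minimum at the reactant end of the path; in this class one molecule passes through the saddle point; all at B3LYP-D3(BJ)/def2-SVP, geometries and harmonic frequencies too, as an ideal gas at 298.15 K and 1 atm. The Gibbs free energy of activation is the electronic barrier plus the changes in zero-point energy and thermal enthalpy, plus the entropy term, which is minus the temperature times the change in entropy. The barrier goes from 21.0 kcal/mol in electronic energy to 19.6 kcal/mol in free energy: by -1.4 kcal/mol. Over 96 counted reactions of the class: a median of -1.4 kcal/mol, -2.0 kcal/mol to -1.0 kcal/mol for four in five; here it lies inside that range. A margin of 0.6 kcal/mol around the electronic barrier less 1.4 kcal/mol took in at least four in five of these reactions: keep it for a further reaction. 21.0 kcal/mol less 1.4 kcal/mol leaves 19.6 kcal/mol; computed: 19.6 kcal/mol; the gap, 0.0 kcal/mol, lies inside the margin.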